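`FC(F)(F)/[CH:1]=[CH:2]/[CH:6]=[CH2:8].Fc1cccc(C[CH:7]=[O:4])c1`

What goes along with the barrier when the group on C1 of the diene is changed, in its ring closure with an aldehyde?

Let us take this patiently, and begin at the one place that changes. The position that varies is C1, the end of the diene that bears a group, and five groups are tried on it: trifluoromethyl, chloro, methyl, fluoro and nitro. Everything else stays put in all five members. To have something to look at, draw the trifluoromethyl member: the diene `C=C/C=C/C(F)(F)F` meets the aldehyde `O=CCc1cccc(F)c1`, and with labels on the reacting atoms the whole reaction is `FC(F)(F)/[CH:1]=[CH:2]/[CH:6]=[CH2:8].Fc1cccc(C[CH:7]=[O:4])c1>>Fc1cccc(C[C@H:7]2[C@H:1](C(F)(F)F)[CH:2]=[CH:6][CH2:8][O:4]2)c1`.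

Walk along the labels. The diene runs C1, C2, C6, C8, with C8 as its bare methylene end. The aldehyde brings C7 and O4, joined by a double bond, and C7 also carries the arm that leads to the fluorinated benzene ring. Two bonds form in every member: C1-C7 and C8-O4. C7-O4 drops to a single bond, C1-C2 drops to a single bond, C6-C8 drops to a single bond, and C2-C6 rises to a double bond. The product holds a six-membered ring made of C1, C2, C6, C8, O4 and C7, with one oxygen in it. At the transition state of each member, the reacting atoms form a ring of six atoms.

Now, where does the group sit? It stands directly on C1, one of the two diene carbons that take up a new bond, and it stays there in the product, on the ring carbon beside C7. C8, at the other end of the diene, lies three bonds away from C1 along the chain. The groups differ in the atom that they attach to C1. In the chloro and fluoro members that atom is a halogen. In the methyl and trifluoromethyl members it is a carbon, bearing three hydrogens in one and three fluorines in the other. In the nitro member it is a nitrogen with a formal positive charge.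

Three questions are open. How high is the barrier for each group? Which distance at the transition state changes along with it? And what of the charge on C1?

Take the barriers, and fix the convention for them. Energies are given in electronic energy at ωB97M-V/def2-TZVP//B3LYP-D3(BJ)/def2-SVP in the gas phase and a barrier is counted from the separated molecules, unless something else is named. The members are compared by their exo transition states, and the endo ones are left out. Over the five groups, the highest barrier in electronic energy above the separated molecules at ωB97M-V/def2-TZVP//B3LYP-D3(BJ)/def2-SVP in the gas phase in the series is 26.2 kcal/mol, for the methyl member. Beside it, the lowest barrier in electronic energy above the separated molecules at ωB97M-V/def2-TZVP//B3LYP-D3(BJ)/def2-SVP in the gas phase in the series is 20.9 kcal/mol, for the nitro member. Between those two lies a range of 5.3 kcal/mol between the lowest and the highest value of the barrier in electronic energy above the separated molecules at ωB97M-V/def2-TZVP//B3LYP-D3(BJ)/def2-SVP in the gas phase in the series. Two of the remaining groups can be set side by side: the barrier in electronic energy above the separated molecules at ωB97M-V/def2-TZVP//B3LYP-D3(BJ)/def2-SVP in the gas phase for the trifluoromethyl member, 24.1 kcal/mol, and that for the chloro member, 23.9 kcal/mol, are about the same. The last member shows a barrier for the fluoro member of 25.1 kcal/mol in electronic energy above the separated molecules at ωB97M-V/def2-TZVP//B3LYP-D3(BJ)/def2-SVP in the gas phase.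

Turn to the geometry of the transition state, and begin with the new carbon-carbon bond. In rising order of the length of C1-C7 at the transition state: the fluoro member, 2.05 Å; the chloro member, 2.09 Å, and the methyl member, 2.09 Å, about the same; the trifluoromethyl member, 2.15 Å, and the nitro member, 2.16 Å, about the same.

Does the C1-C7 distance at the transition state go along with the barrier?

Among the five members, in five of the six pairs that differ in both, the lower barrier in electronic energy above the separated molecules at ωB97M-V/def2-TZVP//B3LYP-D3(BJ)/def2-SVP in the gas phase goes with the longer C1-C7 distance at the transition state, in the other one with the shorter; in two further pairs the barrier differs though that distance does not.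

Now the other new bond, C8-O4, at the transition state. In rising order of the length of C8-O4 at the transition state: the nitro member, 1.93 Å; the trifluoromethyl member, 1.97 Å, and the chloro member, 1.99 Å, and the methyl member, 1.99 Å, about the same; the fluoro member, 2.03 Å.

Next come the charges, and these need a definition. By bond order is meant the Wiberg bond order in the IAO basis, by charge the IAO charge, at B3LYP-D3(BJ)/def2-SVP. C1 bears the group, and it is the atom to compare across the members. The two groups attached through carbon give -0.14 e on C1 at the transition state of the methyl member and -0.23 e on C1 at the transition state of the trifluoromethyl member. The two halogens give -0.16 e on C1 at the transition state of the chloro member and 0.14 e on C1 at the transition state of the fluoro member. The remaining group gives -0.14 e on C1 at the transition state of the nitro member.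

Does the charge on C1 at the transition state go along with the barrier?

Among the five members, in three of the five pairs that differ in both, the lower barrier in electronic energy above the separated molecules at ωB97M-V/def2-TZVP//B3LYP-D3(BJ)/def2-SVP in the gas phase goes with the more negative charge on C1 at the transition state, in the other two with the more positive: the two do not go one way together; in three further pairs the barrier differs though that charge does not.

Now the place of the transition state along the path. The transition state is central in all five members. Turn last to the nitro member and its two new bonds: C8-O4 and C1-C7 are about equally far along at the transition state of the nitro member.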